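`OC[OH:8].[H]/[N:4]=[N:5]\N`

Let us start with the ring in which the bonds change: four atoms at the saddle point, O8, H8, N4 and N5. We draw the two partners side by side, `OC[OH:8]` and `[H]/[N:4]=[N:5]\N`. The diol carries two hydroxyl groups on one methylene carbon, and one of them, O8 with its hydrogen H8, is the one that reacts. The other partner has a nitrogen-nitrogen double bond, N4 bearing a hydrogen and N5 bearing an amino group.

What has to happen to reach `N[N:5]([NH2:4])[O:8]CO`? O8-H8 breaks. N4-H8 forms, and so the hydrogen ends up on N4. N5-O8 forms, and so the oxygen ends up on N5. N5-N4 drops to a single bond. In the product N5 holds three single bonds: to the amino group, to N4 and to O8.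

Now we need an energy, and a convention for it: unless something else is named, an energy here is an electronic energy at B3LYP-D3(BJ)/def2-SVP in the gas phase, and a barrier is counted from the separated molecules. The geometries come from that level as well. How high is the saddle point there? For this addition we have a barrier of 35.9 kcal/mol in electronic energy above the separated molecules at B3LYP-D3(BJ)/def2-SVP in the gas phase.

What does the dispersion term contribute to that number? We take it out and the answer is a barrier of 38.6 kcal/mol in electronic energy above the separated molecules at B3LYP/def2-SVP//B3LYP-D3(BJ)/def2-SVP in the gas phase. Put the other way round, at B3LYP-D3(BJ)/def2-SVP, in electronic energy, the D3(BJ) dispersion term lowers the barrier, counted from the separated molecules, by 2.8 kcal/mol.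

Next on the board are the two levels with the triple-zeta basis, as single points. What does each make of the same addition? The computed value with the Minnesota level is a barrier of 48.7 kcal/mol in electronic energy above the separated molecules at M06-2X/def2-TZVP//B3LYP-D3(BJ)/def2-SVP in the gas phase. Against our starting level, in electronic energy in the gas phase, the change from B3LYP-D3(BJ)/def2-SVP to M06-2X/def2-TZVP//B3LYP-D3(BJ)/def2-SVP raises the barrier, counted from the separated molecules, by 12.9 kcal/mol.

Then the range-separated level, for which the calculation finds a barrier of 46.2 kcal/mol in electronic energy above the separated molecules at ωB97M-V/def2-TZVP//B3LYP-D3(BJ)/def2-SVP in the gas phase. We write its shift underneath: in electronic energy in the gas phase, the change from B3LYP-D3(BJ)/def2-SVP to ωB97M-V/def2-TZVP//B3LYP-D3(BJ)/def2-SVP raises the barrier, counted from the separated molecules, by 10.3 kcal/mol.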